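Notes on this one, starting from the groups at the reacting atoms as drawn: `COC(=O)O[C:1](/[CH:6]=[CH:2]/CCC[CH:9]=[CH2:4])=[CH2:5]>>COC(=O)O[C:1]1=[CH:6][C@@H:2]2CCC[C@@H:9]2[CH2:4][CH2:5]1`.

The step drawn here, read from left to right, is an intramolecular Diels-Alder reaction.

The reactant is an open-chain triene. C1 carries a methyl carbonate group through oxygen and holds the terminal methylene C5 by a double bond. C1 is also singly bonded to C6, and C6 is double-bonded to C2, with the trans geometry drawn across C2-C6. That gives the four-carbon diene unit C5, C1, C6, C2, with the carbonate on an inner carbon. C2 bears a chain of three methylene groups, and the far end of that chain is C9. C9 is double-bonded to the terminal methylene C4, and this is the third double bond.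

The product is a bicyclic enol carbonate: a six-membered carbocycle fused to a five-membered one, with the three methylene groups in the smaller ring. Two bonds form. C2-C9 closes the five-membered ring and is the fusion bond, and C5-C4 is the other new bond. No carbon-carbon link is lost outright. C1-C5, C2-C6 and C9-C4 each drop to a single bond, and C6-C1 rises to a double bond. C2 and C9 are drawn as stereocentres, each with one hydrogen. At the saddle point the ring fusion at C2-C9 is cis.

The class is one in which one molecule becomes another; the two reaction energies told here are taken between the reactant and the product, each at its lowest located minimum, as the product side's energy less the reactant side's; the level is B3LYP-D3(BJ)/def2-SVP in the gas phase, for geometries and harmonic frequencies too; 298.15 K, every species an ideal gas at 1 atm.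

In electronic energy the reaction energy is -37.3 kcal/mol, in free energy -29.4 kcal/mol: this step's correction comes to +7.9 kcal/mol.

Zero-point energy and thermal enthalpy give +2.5 kcal/mol of the correction, the entropy term +5.4 kcal/mol.

Over 14,077 computed steps of every class in which one molecule becomes another (up to 26 non-hydrogen atoms), the median of the corrections is 0.0 kcal/mol and four in five fall between -1.7 kcal/mol and +2.8 kcal/mol; so a step of no known class is estimated by its electronic reaction energy unchanged, with 2.8 kcal/mol as the margin.

Narrowed to this class (360 counted steps) the median correction is +7.5 kcal/mol and four in five fall between +6.3 kcal/mol and +9.1 kcal/mol; this step lies inside that range.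

Knowing the class sharpens the estimate: add 7.5 kcal/mol to the electronic reaction energy of a further step to reach the one in free energy, margin 1.6 kcal/mol, that range's farthest reach from its median; what the margin covers is the correction's spread, not the error of a reaction energy.

This step by the coarser rule: -37.3 kcal/mol unchanged, against -29.4 kcal/mol from the calculation, a gap of 7.9 kcal/mol, outside that rule's margin of 2.8 kcal/mol.

The class's rule on this step: -37.3 kcal/mol plus 7.5 kcal/mol gives -29.8 kcal/mol, 0.4 kcal/mol from the computed -29.4 kcal/mol, inside the class's margin of 1.6 kcal/mol; here the class's rule comes nearer.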